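`c1ccc([C:1]([O:3][CH2:9][CH:6]=[CH2:7])=[S:4])cc1>>c1ccc([C:1](=[O:3])[S:4][CH2:7][CH:6]=[CH2:9])cc1`

`CC(C)[C:1]([O:3][CH2:9][CH:6]=[CH2:7])=[S:4]>>CC(C)[C:1](=[O:3])[S:4][CH2:7][CH:6]=[CH2:9]`

One class holds both reactions shown: taken from left to right as drawn, either one is a [3,3] rearrangement of an O-allylic thiono compound to the S-allylic thiolo compound, drawn as one step.

The same six labelled atoms carry the change in both members: C1, O3, S4, C9, C6 and C7. On the left-hand side of each reaction, C1 holds a double bond to S4 and a single bond to O3; O3 is joined to the methylene carbon C9, C9 to C6, and C6 is doubly bonded to the terminal carbon C7. On the right-hand side, C1 holds a double bond to O3 and a single bond to S4; S4 is joined to the methylene carbon C7, C7 to C6, and C6 is doubly bonded to the terminal carbon C9. S4-C7 is the new bond, and O3-C9 is lost. C1-O3 rises to a double bond, as does C9-C6, while S4-C1 drops to a single bond, as does C6-C7. The group that is changed stands on C1. In the phenyl member, C1 bears a phenyl ring through one ring carbon; in the isopropyl member, C1 bears the isopropyl group through its central carbon. C1 is itself an atom whose bonds change, and the group stands on it on both sides of each reaction.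

The four reaction energies are electronic energies, computed for the gas phase; which member has the lower, that is the more negative, reaction energy is said only for differences above 1.0 kcal/mol; the four numbers rest on the structures optimised at B3LYP-D3(BJ)/def2-SVP; both reaction energies are defined alike: the difference between the reactant and the product, each at its lowest located minimum, with the left-hand side subtracted. The reaction energies at B3LYP/def2-SVP are -9.7 kcal/mol (the phenyl member) and -12.8 kcal/mol (the isopropyl member); the isopropyl member's reaction energy is the lower of the two, by 3.1 kcal/mol. At B3LYP-D3(BJ)/def2-SVP, -10.9 kcal/mol is computed as the reaction energy of the phenyl member, -12.3 kcal/mol as that of the isopropyl member; the difference comes to 1.4 kcal/mol, and the lower value belongs to the isopropyl member. The isopropyl member's reaction energy less the phenyl member's equals the energy of an exchange on paper, in which the isopropyl member's reaction runs forwards and the phenyl member's backwards. The shifts from B3LYP/def2-SVP to B3LYP-D3(BJ)/def2-SVP are -1.2 kcal/mol (the phenyl member) and +0.5 kcal/mol (the isopropyl member); the difference was -3.1 kcal/mol and becomes -1.4 kcal/mol: a change of 1.7 kcal/mol. Within the class (143 counted pairs from 121 reactions), the median sizes are 1.0 kcal/mol for the shift of a reaction energy and 1.1 kcal/mol for the change of a difference; in eight pairs out of ten the change stays at 2.0 kcal/mol or less; ranking is possible at B3LYP/def2-SVP for 73 pairs: at B3LYP-D3(BJ)/def2-SVP the ranking comes out the same in 40, opposite in 3, too close to call in 30; this pair is part of that count. Given a further pair from this class, take the difference at B3LYP-D3(BJ)/def2-SVP to be its value at B3LYP/def2-SVP: within 2.0 kcal/mol of that value eight times out of ten; the ranking is kept in 40 of 73 ranked pairs; here the difference is no steadier than a single reaction energy, whose median shift is 1.0 kcal/mol against 1.1 kcal/mol; the 2.0 kcal/mol reflects how the differences scatter, not how accurate either level is. Held against that rule, this pair's difference changes by 1.7 kcal/mol, within the rule's 2.0 kcal/mol; at B3LYP/def2-SVP as at B3LYP-D3(BJ)/def2-SVP, the lower reaction energy belongs to the isopropyl member.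

How often such an estimate holds was counted on some computed cases of the class; for further cases it may hold less often.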